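The forecaster thought first of a hydrogen hopping from the acetal carbon to the ring oxygen next door. The starting material is the five-membered cyclic acetal `C[C@@H]1OC[C@H](C)O1`, and the labelled reaction is `C[C@H]1C[O:2][C@@H:3](C)[O:8]1>>C[C@@H](C[O+:2]=[C-:3]C)[OH:8]`. As drawn, C3 carries a methyl group, the hydrogen H3 and the two ring oxygens O2 and O8. In the product `C[C-:3]=[O+:2]C[C@H](C)[OH:8]` the ring is open. C3-H3 breaks, O8-H3 forms, and C3-O8 breaks. C3 is left with only two neighbours, its methyl carbon and O2, and O8 ends as a hydroxyl group on the chain.

The forecaster reasoned that nothing in the molecule would help this shift along. It pictured a tight arrangement of the reacting atoms, in which the hydrogen would go to the very oxygen that is leaving C3. The forecaster mistakenly judged that the methyl group on C3 and the lone pair on O2 could steady the developing two-coordinate carbon only slightly, when in fact an adjacent oxygen lone pair steadies a carbon of this kind strongly. It reasoned that this help could not pay for making such a carbon, so the climb was expected to be very high. The forecaster argued that a costly product should pull the transition state toward the product side. It therefore expected the hydrogen to be essentially handed over to O8 there, and it expected the bond from C3 to O8 to be stretched well beyond a normal single bond without being cut through.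

Now to what the calculation gives, starting with the geometry. The acetal begins with C3-H3 at 1.11 Å at the reactant end of the path and C3-O8 at 1.40 Å. The reacting atoms C3, H3 and O8 form a ring of three atoms at the saddle point, where the calculation gives 1.16 Å for O8-H3 and 1.35 Å for C3-H3 and 2.08 Å for C3-O8 at the transition state. The finished hydroxyl group has O8-H3 at 0.97 Å at the product end of the path.

How far along are the bonds at that point? A word on definitions: the charges are IAO charges and the bond orders are of Wiberg's kind, in the IAO basis, at B3LYP-D3(BJ)/def2-SVP. By that count, on average the three forming and breaking bonds stand at 52% of their change in bond order at the transition state. On the two bonds that C3 gives up, the bond order of C3-H3 at the transition state, 0.45, and that of C3-O8, 0.44, are about the same. The remaining link to oxygen appears as O2-C3 with a bond order of 1.20 at the transition state. The charges tell where the electrons sit: the calculation puts 0.09 e on H3 at the reactant end of the path, and then 0.28 e on H3 at the transition state and 0.07 e on C3. As for the course of events, along the path the bonds change in one stage.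

For the energies, energies are given in electronic energy at M06-2X/def2-TZVP//B3LYP-D3(BJ)/def2-SVP in the gas phase, unless something else is named, and a barrier is counted from the minimum at the reactant end of the path. The calculation gives a barrier of 84.7 kcal/mol in electronic energy above the minimum at the reactant end of the path at M06-2X/def2-TZVP//B3LYP-D3(BJ)/def2-SVP in the gas phase. The open product costs a reaction energy of 64.5 kcal/mol in electronic energy between the minima at the two ends of the path at M06-2X/def2-TZVP//B3LYP-D3(BJ)/def2-SVP in the gas phase.

That leaves the guesses, one at a time. On the height of the climb, the blind forecast of 76.0 kcal/mol for the barrier in electronic energy above the minimum at the reactant end of the path at M06-2X/def2-TZVP//B3LYP-D3(BJ)/def2-SVP in the gas phase came out 8.7 kcal/mol too low. On the new bond to hydrogen, the blind forecast of 1.20 Å for O8-H3 at the transition state came out 0.04 Å too long, which counts as a hit. On the opening ring bond, the forecast of 1.95 Å for C3-O8 came out 0.13 Å too short, which counts as a hit. On where the saddle point lies along the path, the blind forecast that the transition state would be late does not hold: this is a central transition state.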